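The bonds to be made in `O=[C:2]=[C:5](F)F.c1csc([C:6]#[CH:4])c1>>O=[C:2]1[C:5](F)(F)[CH:4]=[C:6]1c1cccs1` are C5-C4 and C2-C6. C5 is the ketene carbon that bears both fluorines, and C2 is the central ketene carbon, which keeps its oxygen. C4 is the terminal alkyne carbon with its hydrogen, and C6 is the alkyne carbon that carries the thiophene ring. Two bonds of the starting molecules also change as drawn: C5-C2 drops to a single bond, and C6-C4, a triple bond on the left, is a double bond on the right. In the product, C2, C5, C4 and C6 make up a four-membered ring, with the carbonyl group at C2 and the thiophene ring at C6. The step drawn here, read from left to right, is a [2+2] cycloaddition of a ketene with an alkyne to a cyclobutenone.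

A saddle point joins the two sides of this equation. It and the minima on both sides were optimised at B3LYP-D3(BJ)/def2-SVP, the geometry's own level. Two other levels, ωB97X-D/6-311+G(d,p) and ωB97X-D/def2-TZVP, are single points on those geometries. How high is the barrier at each of the three levels? How far does the number differ from one level to another, and in which direction? Here the level is B3LYP-D3(BJ)/def2-SVP in the gas phase, energies are told in electronic energy and a barrier is measured from the separated molecules, save where something else is named.

Start with the shifts, taking the two single-point levels in turn. With B3LYP-D3(BJ)/def2-SVP as the reference, ωB97X-D/6-311+G(d,p)//B3LYP-D3(BJ)/def2-SVP gives a barrier, counted from the separated molecules, that is 4.6 kcal/mol higher, in electronic energy in the gas phase. For the second single-point level, with B3LYP-D3(BJ)/def2-SVP as the reference, ωB97X-D/def2-TZVP//B3LYP-D3(BJ)/def2-SVP gives a barrier, counted from the separated molecules, that is 5.6 kcal/mol higher, in electronic energy in the gas phase.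

Now the barriers themselves, in the same order of levels. The barrier in electronic energy above the separated molecules in the gas phase, always with the saddle point and the minima on both sides as optimised at B3LYP-D3(BJ)/def2-SVP, comes to 5.1 kcal/mol at B3LYP-D3(BJ)/def2-SVP, 9.7 kcal/mol at ωB97X-D/6-311+G(d,p) and 10.7 kcal/mol at ωB97X-D/def2-TZVP.

What separates the two sides of the equation in energy? The step has a reaction energy that comes to -75.8 kcal/mol between the separate, relaxed molecules of the two sides, in electronic energy at B3LYP-D3(BJ)/def2-SVP in the gas phase. Next comes a reaction energy that comes to -76.9 kcal/mol between the separate, relaxed molecules of the two sides, in electronic energy at ωB97X-D/6-311+G(d,p)//B3LYP-D3(BJ)/def2-SVP in the gas phase. The remaining level gives a reaction energy that comes to -75.1 kcal/mol between the separate, relaxed molecules of the two sides, in electronic energy at ωB97X-D/def2-TZVP//B3LYP-D3(BJ)/def2-SVP in the gas phase.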